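I begin with the bonds of `N#C[C:4]1(C#N)[CH2:1][N:8]1c1ccc(-c2ccncc2)cc1>>N#C[C-:4](C#N)[N+:8](c1ccc(-c2ccncc2)cc1)=[CH2:1]`: C4-C1 has to break, and the drawing makes no new link between atoms. N8-C1 rises to a double bond. The step drawn here, read from left to right, is a ring opening of an aziridine to an azomethine ylide.

Now I look at what is attached. The left-hand molecule holds a three-membered ring with one nitrogen in it. C4 carries two cyano groups. C1 is a bare methylene carbon. N8 carries a benzene ring, and that ring has a pyridine ring at its para position. On the right the ring is gone. N8 has a formal plus charge, C4 has a formal minus charge, and C1 is the methylene end of the new double bond.

So I have three questions. How far has the ring bond opened at the transition state? Has the drawn double bond started to appear by then? And does charge gather on C4 on the way there?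

I take the length of the breaking bond. The optimised reactant has C4-C1 at 1.52 Å at the reactant end of the path. The saddle point has C4-C1 at 2.01 Å at the transition state. That gives me the distance, and now I want the electrons.

The bond orders are of Wiberg's kind, in the IAO basis and the charges are IAO charges, at B3LYP-D3(BJ)/def2-SVP. The saddle-point structure has C4-C1 with a bond order of 0.51 at the transition state, alongside N8-C1 with a bond order of 1.23. C4-C1 has made 58% of its change in bond order. So where does this structure lie between the two ends? The saddle point is central, and the path runs in one stage.

Next I check the charge question, atom by atom. The carbon with the two cyano groups starts as C4 with a charge of 0.05 e at the reactant end of the path and continues as C4 with a charge of -0.04 e at the transition state. For the methylene carbon I have C1 with a charge of -0.12 e at the reactant end of the path, then C1 with a charge of -0.10 e at the transition state.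

Only now do I turn to the energy. How high is the climb? Energies are given in free energy (low modes after Grimme, 1 atm) at ωB97M-V/def2-TZVP//B3LYP-D3(BJ)/def2-SVP in the gas phase, unless something else is named, and a barrier is counted from the reactant at its lowest located minimum. The ring opening faces a barrier in free energy (low modes after Grimme, 1 atm) above the reactant at its lowest located minimum at ωB97M-V/def2-TZVP//B3LYP-D3(BJ)/def2-SVP in the gas phase that comes to 31.1 kcal/mol.

Does a surrounding medium change that climb? I try the polar case. Going from the gas phase to the SMD (solvation model based on density) continuum model of acetonitrile at B3LYP-D3(BJ)/def2-SVP, in electronic energy, lowers the barrier, counted from the reactant at its lowest located minimum, by 1.9 kcal/mol. I try the nonpolar case too. Going from the gas phase to the SMD (solvation model based on density) continuum model of toluene at B3LYP-D3(BJ)/def2-SVP, in electronic energy, lowers the barrier, counted from the reactant at its lowest located minimum, by 1.2 kcal/mol.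

One question remains: where does the step end? The open form is reached with a reaction energy of 6.6 kcal/mol in free energy (low modes after Grimme, 1 atm) between the separate, relaxed molecules of the two sides at ωB97M-V/def2-TZVP//B3LYP-D3(BJ)/def2-SVP in the gas phase.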